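Which bonds have to be made and which broken when you read this reaction from left to right: `COC(=O)[C:5]1=[C:6](c2cccc(C#N)c2)[C@@H:2]2O[C@H:3]1[CH:1]=[CH:8]2>>COC(=O)[C:5]#[C:6]c1cccc(C#N)c1.o1[cH:2][cH:8][cH:1][cH:3]1`? The step drawn here, read from left to right, is a retro-Diels-Alder loss of an alkyne from a 7-oxanorbornadiene to a furan.

Start with the two bonds that break, C2-C6 and C3-C5. You will find no bond here that forms between atoms that were apart. Everything else that changes is a change of order among atoms that stay bonded, and you can see that by writing out both sides.

So what does the molecule on the left look like? C2 and C3 are its two bridgeheads, and three bridges run between them. One is a single oxygen atom. One is the pair C1 and C8, joined by a double bond, with C1 on C3 and C8 on C2. The third is the pair C5 and C6, also joined by a double bond, with C5 on C3 and C6 on C2.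

Now cut C2-C6 and C3-C5. What happens to the pair C5 and C6? It leaves as the alkyne, and C5-C6 rises to a triple bond. What happens to the rest? The oxygen stays bound to both C2 and C3, and those four carbons and the oxygen make up the furan ring. In that ring, C2-C8 rises to a double bond and C1-C3 rises to a double bond, as the furan is drawn, while C8-C1 drops to a single bond.

What does each reacting atom carry? C5 bears the ester group, a methyl ester attached through its carbonyl carbon. C6 bears a phenyl ring, and that ring has a cyano group at a meta position. The double bond between C5 and C6 therefore has a different group at each end, and both groups stay in place on the alkyne. C2 and C3 each carry one hydrogen beside the bridging oxygen. C1 and C8 each carry one hydrogen as well, so the ester and the cyano group both belong to the part that leaves.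

You have two end structures, then, and two bonds to follow between them. Where on that path does the saddle point lie?

Energies are electronic, at B3LYP-D3(BJ)/def2-SVP in the gas phase, counted from the minimum at the reactant end of the path; how far a bond has come means the share made of its change in Wiberg bond order between the path's two ends. The barrier comes to 35.3 kcal/mol, the reaction energy to +11.2 kcal/mol. The saddle point has C2-C6 at 2.33 Å (bond order 0.31) and C3-C5 at 2.10 Å (bond order 0.39). At the saddle point the two breaking bonds have come 63% of their way on the mean; its class, 90 steps computed alike, has a median of 60%, with eight of ten from 59% to 62%: this step lies at the upper edge of that span. Up to a reaction energy of +11.2 kcal/mol, their median, these steps make up the less uphill half, with saddle points at a median of 60%; the other half at 61%: in this class the two halves do not part clearly; this step is of the less uphill half. Its class beside two others computed alike, in the order of their median reaction energies; each gives that median and the median of how far the bonds have come at the saddle points: a 1,3-dipolar cycloaddition of a nitrile ylide to an alkene, 166 steps: -61.9 kcal/mol, 23%; a hetero-Diels-Alder reaction of a heterodiene with an alkene, 165 steps: -29.0 kcal/mol, 35%; this step's class, 90 steps: +11.2 kcal/mol, 60%. At the more reliable ωB97M-V/def2-TZVP the median reaction energy for the 1,3-dipolar cycloaddition of a nitrile ylide to an alkene would be about -70 kcal/mol in place of -61.9 kcal/mol.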